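A: Here is the step as drawn: `O=c1c(-c2cc(O)cc(OC[CH:7]=[CH2:9])[c:5]2)coc2cc(O)ccc12>>O=c1c(-c2cc(O)cc3[c:5]2[CH2:9][CH:7]CO3)coc2cc(O)ccc12`. C5 is a ring carbon with an open valence. One ring neighbour of C5 carries the allyloxy oxygen, and the other carries the bicyclic ketone unit. The ring carbon opposite C5 carries a hydroxy group.

B: And what does C5 meet on the other side?

A: C9, the terminal methylene of the allyl group. Its neighbour C7 is the inner alkene carbon, and C7 is bonded to the methylene next to the ether oxygen.

B: Which bonds have to change?

A: One bond forms, C9-C5, and none breaks. C9-C7 becomes a single bond, and in the product C7 carries the open valence. The step is an attack of an aryl radical on an allyl group that closes a six-membered ring.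

B: How far apart are C9 and C5 in the transition state, and how long is the alkene bond in that structure?

A: The optimised saddle point shows C9-C5 of length 2.35 Å at the saddle, beside C9-C7 of length 1.34 Å in the transition structure.

B: And the alkene bond in the pictures on either side of it?

A: The computation shows C9-C7 of length 1.32 Å at the path's start and C9-C7 at 1.48 Å in the path's last minimum. The new bond appears as C9-C5 at 1.51 Å at the path's product end.

B: How high is the barrier, then, and where does the step finish?

A: For the energies, barriers count from the minimum at the start of the path, in gas-phase free energy (298 K, 1 atm, low modes treated after Grimme). Geometries and energies were produced by the neural network potential OrbMol v2. This step has a barrier of 7.0 kcal/mol. It closes with a -37.6 kcal/mol reaction energy from the first minimum to the last. The path started from a single initial conformer. The potential was built to copy ωB97M-V/def2-TZVPD.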